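In `F[C:3]1=[CH:11][CH2:9][CH:8]=[CH:2][CH2:5]1>>F[c:3]1[cH:11][cH:9][cH:8][cH:2][cH:5]1.[H][H]`, H9-H5 forms. H9-C9 breaks, and C5-H5 breaks. The step drawn here, read from left to right, is a loss of dihydrogen from a cyclohexa-1,4-diene to an arene. The reactant `F[C:3]1=[CH:11][CH2:9][CH:8]=[CH:2][CH2:5]1` is a six-membered carbon ring with two methylene carbons, C9 and C5. Each of these bears two hydrogens, H9 being one of the pair on C9 and H5 one of the pair on C5. C9 reaches C5 by two routes, through C11 and C3 on one side and through C8 and C2 on the other, and each route holds one double bond, C11-C3 and C2-C8. Fluorine sits on C3, the ring neighbour of C5. C9 has C11 and C8 as neighbours, each bearing one hydrogen. The new ring of `F[c:3]1[cH:11][cH:9][cH:8][cH:2][cH:5]1` is that of fluorobenzene, in which C9 and C5 each bear a single hydrogen. Barriers from the reactant at its lowest located minimum, in electronic energy, in the gas phase, on geometries optimised at B3LYP-D3(BJ)/def2-SVP. From B3LYP-D3(BJ)/def2-SVP to B3LYP-D3(BJ)/def2-TZVP this step's barrier goes from 50.2 kcal/mol to 50.9 kcal/mol: by +0.7 kcal/mol. For that change the class's median is +0.4 kcal/mol over 100 steps computed alike; eight of ten lie between +0.2 kcal/mol and +0.6 kcal/mol; this step lies over the upper end of that span. For a next step computed alike expect the barrier at B3LYP-D3(BJ)/def2-TZVP within 0.2 kcal/mol of its barrier at B3LYP-D3(BJ)/def2-SVP plus the class's median: it held in eight of ten or more of these steps. With nothing added this step's barriers at B3LYP-D3(BJ)/def2-SVP and at B3LYP-D3(BJ)/def2-TZVP lie 0.7 kcal/mol apart; once the median is added the distance is 0.3 kcal/mol (the sum: 50.6 kcal/mol): outside the allowance. This step is one of the 100 steps counted.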